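`C[Si:8](C)(C)[C@@H:4]1[CH:3]=[CH:2][CH:6]=[C:5]1F>>C[Si:8](C)(C)[C:5]1(F)[CH:4]=[CH:3][CH:2]=[CH:6]1`

`C[Si:8](C)(C)[C@H:4]1[CH:3]=[CH:2][CH:6]=[C:5]1[N+](=O)[O-]>>C[Si:8](C)(C)[C:5]1([N+](=O)[O-])[CH:4]=[CH:3][CH:2]=[CH:6]1`

Taken from left to right as drawn, the one reaction is a [1,5]-sigmatropic shift of a silyl group around a cyclopentadiene ring and so is the other.

A single group changes from one structure to the other: the fluoro member carries a fluorine atom on C5 where the nitro member carries a nitro group. On the left-hand side of each reaction stands a five-membered carbon ring in which C4 holds a hydrogen and the trimethylsilyl group, bonded through Si8. The changed group sits there on C5, a double-bond carbon next to C4 and itself an atom whose bonds change. On the right-hand side stands the isomeric ring in which C5 holds both the trimethylsilyl group and the changed group, and C4 is a double-bond carbon with its hydrogen. The bond changes are alike in the two reactions and can be told once. The right-hand side has a new bond, Si8-C5, and the bond Si8-C4 is gone. In the ring, C4-C3 rises to a double bond and C6-C2 rises to a double bond, while C5-C6 drops to a single bond and C2-C3 drops to a single bond.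

One definition serves both members: right-hand side less left-hand side, taken between the reactant and the product, each at its lowest located minimum; lower means further towards the negative; at 1.0 kcal/mol or less apart, two reaction energies are too close to call; neither kind of energy has structures of its own: structures and harmonic frequencies are those of B3LYP-D3(BJ)/def2-SVP; neither the level nor the medium changes: each number is a reaction energy at B3LYP-D3(BJ)/def2-SVP in the gas phase; in the free energies the temperature is 298.15 K and each molecule is an ideal gas at 1 atm.

In electronic energy the reaction energy of the fluoro member is 8.9 kcal/mol and that of the nitro member 4.6 kcal/mol: a difference of 4.3 kcal/mol, and the nitro member lies lower.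

In free energy the fluoro member shows a reaction energy of 8.6 kcal/mol, the nitro member one of 4.7 kcal/mol, so that the nitro member lies 3.9 kcal/mol lower.

Run the nitro member's reaction forwards and the fluoro member's backwards, on paper: the energy of that exchange is the nitro member's reaction energy less the fluoro member's.

Between electronic energy and free energy the shifts in reaction energy are -0.3 kcal/mol for the fluoro member, +0.1 kcal/mol for the nitro member; with its sign, the difference is -4.3 kcal/mol before and -3.9 kcal/mol after the change, 0.4 kcal/mol apart.

For 127 pairs from 106 reactions of the class, signs aside, the median is 0.3 kcal/mol for a reaction energy's shift and 0.4 kcal/mol for a difference's change, and 0.7 kcal/mol bounds the change in eight pairs out of ten; 108 pairs can be ranked in electronic energy, and in free energy the ranking is unchanged in 98, reversed in none and lost, as too close, in 10; that count includes this pair.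

If a further pair from the class is to be judged, take the difference as it stands in electronic energy and use that value in free energy: eight pairs out of ten stay within 0.7 kcal/mol; the ranking is kept in 98 of 108 ranked pairs; here the difference is no steadier than a single reaction energy, whose median shift is 0.3 kcal/mol against 0.4 kcal/mol; the 0.7 kcal/mol reflects how the differences scatter, not how accurate the harmonic treatment is.

In this pair the difference changes by 0.4 kcal/mol, within the rule's 0.7 kcal/mol; the ranking is the same both times: the nitro member lies lower in electronic energy and in free energy.

How often such an estimate holds was counted on some computed cases of the class; for further cases it may hold less often.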